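`C[Si](C)(C)[N:4]=[N+:3]=[N-:6].C[C:8]#[C:9]Br>>C[Si](C)(C)[n:4]1[n:3][n:6][c:9](Br)[c:8]1C`

`CC(C)(C)[N:4]=[N+:3]=[N-:6].C[C:8]#[C:9]Br>>CC(C)(C)[n:4]1[n:3][n:6][c:9](Br)[c:8]1C`

The pair shown is made of two reactions of a single class: from left to right as drawn, a 1,3-dipolar cycloaddition of an azide to an alkyne each time.

The single change between the two structures: the trimethylsilyl member has a trimethylsilyl group where the tert-butyl member has a tert-butyl group, so the atom bonded to N4 is silicon in the former and carbon in the latter. The rest of the drawing is the same in both, and I tell it once. Left-hand side, two separate molecules: the azide, a chain N4, N3, N6 with double bonds N4-N3 and N3-N6, a formal plus on N3 and a formal minus on N6; and the alkyne, with the triple bond C8-C9, a methyl group on C8 and a bromine on C9. Right-hand side, one molecule: a five-membered ring of N4, N3, N6, C9 and C8. Two bonds form, N4-C8 and N6-C9, and they close the ring. Gone from the drawing are the triple bond C8-C9, the double bonds N4-N3 and N3-N6 as the azide has them, and the two formal charges; those three atom pairs stay bonded, as ring bonds. The changed group sits directly on N4 on both sides, on an atom whose bonds change: at the end of the azide chain on the left, on a ring atom between N3 and C8 on the right.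

Reaction energies are ranked with their signs, the more negative being the lower, and not ranked at 1.0 kcal/mol or less apart; a reaction energy is, for both members, the difference between the separate, relaxed molecules of the two sides, left-hand side subtracted from right-hand side; in the solvent model no structure is relaxed again: reactants and products stand as optimised in the gas phase; only the medium changes; the reaction energies stay electronic and at B3LYP-D3(BJ)/def2-SVP.

In the gas phase the trimethylsilyl member shows a reaction energy of -68.9 kcal/mol, the tert-butyl member one of -73.6 kcal/mol; the tert-butyl member's reaction energy is the lower of the two, by 4.7 kcal/mol.

In a conductor-like polarizable continuum model of acetonitrile the reaction energy of the trimethylsilyl member is -71.4 kcal/mol and that of the tert-butyl member -76.0 kcal/mol; the tert-butyl member's reaction energy is the lower of the two, by 4.6 kcal/mol.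

The difference, the tert-butyl member's reaction energy less the trimethylsilyl member's, is itself a reaction energy: that of a formal exchange, the tert-butyl member's reaction run forwards and the trimethylsilyl member's run backwards.

The step from the gas phase to the conductor-like model of acetonitrile changes the reaction energy of the trimethylsilyl member by -2.5 kcal/mol and that of the tert-butyl member by -2.4 kcal/mol; with its sign, the difference is -4.7 kcal/mol before and -4.6 kcal/mol after the change, 0.1 kcal/mol apart.

From 327 reactions of this class 420 pairs were formed and counted: the median shift of a reaction energy is 1.2 kcal/mol in size, the median change of a difference 0.4 kcal/mol; eight in ten differences change by 1.0 kcal/mol or less; ranking is possible in the gas phase for 264 pairs: in the conductor-like model of acetonitrile the ranking comes out the same in 215, opposite in 1, too close to call in 48; that count includes this pair.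

Looking ahead to the next pair of this class, take the difference in the conductor-like model of acetonitrile to be its value in the gas phase: within 1.0 kcal/mol of that value eight times out of ten; the lower member stays the lower in 215 of 264 pairs that can be ranked; the 0.4 kcal/mol of a difference compares with 1.2 kcal/mol for a reaction energy on its own: at least double; what is measured is the change of medium, not the error of the continuum model.

In this pair the difference changes by 0.1 kcal/mol, within the rule's 1.0 kcal/mol; and the tert-butyl member keeps the lower reaction energy from the gas phase to the conductor-like model of acetonitrile.

How often such an estimate holds was counted on some computed cases of the class; for further cases it may hold less often.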